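`[CH:3]#[N+:7][O-:6].CO[C:1]1=[CH:5]CCC1=O`

Five atoms make up the ring in which the bonds change: C3, N7 and O6 from one molecule, C1 and C5 from the other. The nitrogen-containing molecule is `[CH:3]#[N+:7][O-:6]`. C3 carries one hydrogen and is triple-bonded to N7, N7 carries a positive charge, and O6, joined to N7, carries a negative charge. This chain has no other substituent.

The other molecule is `CO[C:1]1=[CH:5]CCC1=O`. Its ring has five members: a ketone carbonyl carbon, two methylene groups and the two carbons of a double bond. C1 and C5 are those two alkene carbons. C1 carries the methoxy group and is bonded directly to the carbonyl carbon. C5 carries one hydrogen and is bonded to a ring methylene group.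

In the reaction, the new bond C3-C5 forms and the new bond O6-C1 closes the ring. In the same step, C3-N7 drops to a double bond and C5-C1 drops to a single bond.

The product is `CO[C@@:1]12C(=O)CC[C@@H:5]1[CH:3]=[N:7][O:6]2`, and it carries no formal charges. It is bicyclic: two five-membered rings share one bond. The shared bond joins C1 and C5. The new ring runs from C1 through C5, C3, N7 and O6 and back to C1. The carbocycle keeps its ketone and both methylene groups. The methoxy group stays on C1, which also bears O6 and the carbonyl carbon and has no hydrogen. C5 keeps its hydrogen, and C3 keeps its own.

A card of this reaction's class is counted over 34 reactions that we have computed ourselves, each with a path that joins its two ends; each is, as drawn, a 1,3-dipolar cycloaddition of a nitrile oxide to an alkene; all of them pair a nitrile oxide with a cyclic enone, come from parent structures in which the group on the nitrile oxide's carbon and the group on the double-bond carbon beside the carbonyl carbon of the cyclopentenone are varied, and have 10 to 12 non-hydrogen atoms in all. Energies are electronic energies at ωB97M-V/def2-TZVP//B3LYP-D3(BJ)/def2-SVP in the gas phase; a barrier counts from the separated molecules. On the card the middle eight tenths of the barriers run from 8.8 kcal/mol to 15.0 kcal/mol, around a median of 12.2 kcal/mol. As an estimate for a member left out, the median of the others has a mean absolute error of 2.3 kcal/mol; for 41% of the members it lies within two kcal/mol. Made without this reaction, the estimate is 12.0 kcal/mol. Calculated, the barrier is 13.3 kcal/mol. This barrier lies inside the span in which eight of ten of the card's barriers lie. The estimate is 1.3 kcal/mol too low; this miss is smaller than the card's mean error, 2.3 kcal/mol. At the saddle point, for C3-C5 eight of ten of the card's reactions have 2.11 Å to 2.26 Å, the card estimates 2.21 Å, and the calculation gives 2.17 Å; for O6-C1 eight of ten of the card's reactions have 2.16 Å to 2.56 Å, the card estimates 2.30 Å, and the calculation gives 2.65 Å. By how far its bonds have changed, this is an early transition state.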